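How high is the barrier of the step `C[CH2:8]/[CH:7]=[N:5]\[C:4](ON)=[CH2:1]>>C[CH2:8][CH2:1][C:4](ON)=[N+:5]=[CH-:7]`, and how far does that number differ from one level of theory to another?

Let us start with the bonds. One bond has to be made, C8-C1, and one has to be broken, C8-C7. Read that off the drawing: C8, with its methyl group attached, leaves C7 and ends up on C1, at the far end of the chain through N5 and C4. In the same step, C4-C1 drops to a single bond and C4-N5 rises to a double bond. The product carries formal charges, a plus on N5 and a minus on C7, whereas the reactant carries none. C4 keeps its oxygen substituent throughout.

The saddle point and the minima on both sides were optimised at B3LYP-D3(BJ)/def2-SVP. Every other level here is a single point on those structures. So your question splits into three. How high is the barrier on the level that produced the structures? What does each other level give? Which way does each shift go, and by how much?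

The level is B3LYP-D3(BJ)/def2-SVP in the gas phase and the energies are given in electronic energy, unless something else is named; a barrier is counted from the minimum at the reactant end of the path. Taking the structures as they stand, the step has a barrier of 88.5 kcal/mol in electronic energy above the minimum at the reactant end of the path at B3LYP-D3(BJ)/def2-SVP in the gas phase. Now leave the dispersion term out, and the calculation gives a barrier of 90.0 kcal/mol in electronic energy above the minimum at the reactant end of the path at B3LYP/def2-SVP//B3LYP-D3(BJ)/def2-SVP in the gas phase. Next, take another functional and another basis set, and the step has a barrier of 91.5 kcal/mol in electronic energy above the minimum at the reactant end of the path at ωB97M-V/def2-TZVP//B3LYP-D3(BJ)/def2-SVP in the gas phase.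

Now the reaction energies, in the same order. On the level of the structures, the step has a reaction energy of 28.8 kcal/mol in electronic energy between the minima at the two ends of the path at B3LYP-D3(BJ)/def2-SVP in the gas phase. With the dispersion term left out, the step has a reaction energy of 29.0 kcal/mol in electronic energy between the minima at the two ends of the path at B3LYP/def2-SVP//B3LYP-D3(BJ)/def2-SVP in the gas phase. The last single point yields a reaction energy of 30.3 kcal/mol in electronic energy between the minima at the two ends of the path at ωB97M-V/def2-TZVP//B3LYP-D3(BJ)/def2-SVP in the gas phase.

That leaves the shifts of the barrier, again in the same order. As for the dispersion term, at B3LYP-D3(BJ)/def2-SVP, in electronic energy, the D3(BJ) dispersion term lowers the barrier, counted from the minimum at the reactant end of the path, by 1.4 kcal/mol. And for the other functional and basis set, going from B3LYP-D3(BJ)/def2-SVP to ωB97M-V/def2-TZVP//B3LYP-D3(BJ)/def2-SVP, in electronic energy in the gas phase, raises the barrier, counted from the minimum at the reactant end of the path, by 3.0 kcal/mol.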